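The question is which bonds this step changes, between which atoms, and what sits at those atoms as drawn. Answer: in `[CH:2]#[N+:6][CH2-:8].C[C:4](C)=[N:3]CC#N>>C[C:4]1(C)[CH:2]=[N:6][CH2:8][N:3]1CC#N`, C4 carries two methyl groups and N3 a methylene group bearing a cyano group, while C2 carries one hydrogen and C8 two hydrogens. The step drawn here, read from left to right, is a 1,3-dipolar cycloaddition of a nitrile ylide to an imine. The nitrile ylide `[CH:2]#[N+:6][CH2-:8]` is a chain of three heavy atoms: C2 is triply bonded to N6, which bears a formal positive charge, and N6 is singly bonded to C8, which bears a formal negative charge. The imine `C[C:4](C)=[N:3]CC#N` has its double bond between C4 and N3. Two bonds form: C2-C4 joins the hydrogen-bearing carbon end of the ylide to the imine carbon, and C8-N3 joins the methylene end of the ylide to the imine nitrogen. C4-N3 drops to a single bond. The triple bond of the ylide becomes a carbon-nitrogen double bond in the product `C[C:4]1(C)[CH:2]=[N:6][CH2:8][N:3]1CC#N`, where N6 and C8 carry no formal charge. That product contains a five-membered ring of C4, C2, N6, C8 and N3. No structure was relaxed in a solvent model: each such model acts on the gas-phase geometries as they are; every barrier here is an electronic energy at B3LYP-D3(BJ)/def2-SVP; each barrier stands above the separated molecules. From the gas phase to a conductor-like polarizable continuum model of toluene this step's barrier goes from 3.2 kcal/mol to 4.8 kcal/mol: the change of medium shifts the barrier by +1.6 kcal/mol. In the class as counted, 31 steps, the shifts centre on a median of +0.9 kcal/mol, with eight of ten inside +0.4 kcal/mol to +1.6 kcal/mol; this step, itself counted, lies at the upper edge of that span. If a further step of this class is in question, its barrier in the gas phase plus 0.9 kcal/mol stands for the one in the conductor-like model of toluene, the margin being 0.7 kcal/mol (so far does the span reach from its median); what the margin covers is the shift's spread among the counted steps, not a model's error; more than half of the median shift is margin here (0.7 kcal/mol of 0.9 kcal/mol): the direction carries to a further step, the size much less so. On the present step 3.2 kcal/mol plus 0.9 kcal/mol comes out at 4.1 kcal/mol, beside 4.8 kcal/mol computed in the conductor-like model of toluene; the gap, 0.7 kcal/mol, lies inside the margin; without the 0.9 kcal/mol of the rule the gap is 1.6 kcal/mol.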